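What has to happen to the bonds in `[BH3-:6][NH3+:2].CCC[CH:5]=[O:8]>>[BH2:6][NH2:2].CCC[CH2:5][OH:8]`, and how high is the barrier of this step?

Two bonds have to be made, H2-O8 and H6-C5, and two have to be broken, H2-N2 and B6-H6. Let us take that slowly and read it off the drawing. On the left stands a boron atom, B6, joined to a nitrogen atom, N2. Each of the two carries three hydrogens, and the drawing puts a formal minus charge on B6 and a formal plus charge on N2. Only one hydrogen on each atom moves, and we name it after that atom: H6 on B6 and H2 on N2. The other four stay where they are on both sides of the arrow.

Beside this partner stands an aldehyde, a chain of four carbons that ends in C5. That carbon carries one hydrogen and a double bond to O8. The three other carbons bear no labels, and nothing changes at them.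

Now trace the two named hydrogens. H6 leaves B6 and ends up on C5, so B6-H6 breaks and H6-C5 forms. H2 leaves N2 and ends up on O8, so H2-N2 breaks and H2-O8 forms. Each of the two hydrogens exchanges one neighbour for another. With a new hydrogen on each end, C5-O8 drops to a single bond.

Look at the right side of the arrow to check the count. C5 now carries two hydrogens and O8 carries one, which makes the product an alcohol. In the other product, B6 and N2 are still joined, each with two hydrogens, and the formal charges of the left side are gone. All of this is drawn as one step, with one saddle point between its two ends, and your question about height belongs to that saddle point.

Each number in a solvent rests on single points at the gas-phase geometries, in electronic energy at B3LYP-D3(BJ)/def2-SVP, and is set against the gas phase; the barrier is counted from the complex of the two partners; up to 0.5 kcal/mol counts as about the same.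

The calculation gives this step a barrier of 11.9 kcal/mol in the gas phase.

For acetonitrile, the conductor-like model raises the barrier by 3.1 kcal/mol; SMD raises it by 4.4 kcal/mol.

For toluene, the conductor-like model raises the barrier by 1.7 kcal/mol; SMD raises it by 1.8 kcal/mol.

Of the two solvents in the conductor-like model, acetonitrile gives the higher barrier, by 1.4 kcal/mol.

The charges are IAO charges.

The named atoms are B6 and N2 of the boron-nitrogen partner, the hydrogens H6 and H2 that they carry, and C5 and O8 of the aldehyde group; at them H2-O8 and H6-C5 form, H2-N2 and B6-H6 break, and C5-O8 drops to a single bond.

The named atoms bear about as much charge, whatever its sign, at the transition state as at the reactant end of the path: within 0.10 e.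

In every 100 of the 8,461 steps computed alike whose named atoms bear about as much charge, signs aside, at the transition state, within 0.10 e, acetonitrile in the conductor-like model lowers the barrier in 54, raises it in 13 and leaves it about the same in 33: this step belongs to the 13 with the higher barrier; in SMD acetonitrile raises this step's barrier.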